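The reactant `CC(=O)O[CH2:3][CH2:12][Se@:10](C)=[O:8]` is a two-carbon chain with a different group on each end. C3 carries the ester oxygen of an acetate group. C12 carries Se10, which bears a methyl group and a doubly bonded oxygen, O8. The second drawing, `C[Se@](=O)[CH2:12][CH2:3][O:9][C:6](C)=[O:4]`, is the same molecule with the labels of path 2: C3 and C12 keep their places, O9 is the ester oxygen on C3, O4 is the carbonyl oxygen, C6 is the carbonyl carbon and H12 is a hydrogen on C12. Each end of the chain thus offers a doubly bonded oxygen, and the fork lies in which one is used.

The two paths share one feature: each moves a hydrogen from a chain carbon to an oxygen and leaves a double bond between C3 and C12. They differ in what departs from the chain. In path 1 the reaction is `CC(=O)O[CH2:3][CH2:12][Se@:10](C)=[O:8]>>CC(=O)O[CH:3]=[CH2:12].C[Se:10][OH:8]`. H3-O8 forms, H3-C3 breaks and C12-Se10 breaks, while C3-C12 rises to a double bond and Se10-O8 drops to a single bond. The acetate group stays on the chain. The ring at the transition state has five atoms: H3, O8, Se10, C12 and C3. In path 2 the reaction is `C[Se@](=O)[CH2:12][CH2:3][O:9][C:6](C)=[O:4]>>C[C:6]([OH:4])=[O:9].C[Se@](=O)[CH:12]=[CH2:3]`. H12-O4 forms, H12-C12 breaks and C3-O9 breaks, while C12-C3 rises to a double bond, O9-C6 rises to a double bond and C6-O4 drops to a single bond. The selenium group stays on the chain. The ring at the transition state has six atoms: H12, O4, C6, O9, C3 and C12.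

What should the two paths demand, judged from the structures alone? The forecaster reasoned that O8 would be a strongly basic oxygen on a long and polarised bond, and that C12-Se10 would stretch easily. It reasoned that the ring of five atoms would be no handicap. It expected H3 to move to O8 at small cost in bond reorganisation. For path 2 the forecaster argued that O4 would be a poor base, and that C3-O9 would be a strong bond to break. It thought that the ester group would have to reorganise during the same step. It judged that the ring of six atoms would be geometrically comfortable, and that the selenium group on C12 would acidify H12 only a little against that cost. The forecaster expected that path 1 would have the lower barrier, and it guessed a value for the gap between the two.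

Energies are given in electronic energy at ωB97M-V/def2-TZVP//B3LYP-D3(BJ)/def2-SVP in the gas phase, unless something else is named, and a barrier is counted from the reactant at its lowest located minimum. The blind forecast that path 1 would have the lower barrier holds: the barrier in electronic energy above the reactant at its lowest located minimum at ωB97M-V/def2-TZVP//B3LYP-D3(BJ)/def2-SVP in the gas phase on path 2, 48.2 kcal/mol, is higher than that on path 1, 31.5 kcal/mol. On the size of the gap, the blind forecast of 25.0 kcal/mol for the gap by which path 1 would lie below the other, both barriers taken in electronic energy above the reactant at its lowest located minimum at ωB97M-V/def2-TZVP//B3LYP-D3(BJ)/def2-SVP in the gas phase, came out 8.3 kcal/mol too large.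

The saddle points themselves come next. By bond order is meant the Wiberg bond order in the IAO basis, by charge the IAO charge, at B3LYP-D3(BJ)/def2-SVP. The question at each one is where the hydrogen stands between its two partners, and how stretched the bond to the departing group is. The optimised saddle point of path 1 has 1.27 Å for H3-O8 and 1.33 Å for H3-C3 and 2.47 Å for C12-Se10 at the transition state of path 1. H3-C3 and H3-O8 are about equally far along at the transition state of path 1. The saddle point of path 2 has 1.21 Å for H12-O4 and 1.40 Å for H12-C12 and 1.88 Å for C3-O9 at the transition state of path 2. H12-C12 and H12-O4 are about equally far along at the transition state of path 2. As for the place of these structures along the reaction coordinate, the transition state is central in both paths.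

With both saddle points in view, the barrier in electronic energy above the reactant at its lowest located minimum at ωB97M-V/def2-TZVP//B3LYP-D3(BJ)/def2-SVP in the gas phase of path 2 lies 16.7 kcal/mol above that of path 1. Path 1 is favoured over path 2, of the paths computed. The products of the two paths differ, and where they lie is a separate question from the barriers. The reaction energy in electronic energy between the separate, relaxed molecules of the two sides at ωB97M-V/def2-TZVP//B3LYP-D3(BJ)/def2-SVP in the gas phase on path 2, 19.5 kcal/mol, is higher than that on path 1, 2.7 kcal/mol. For comparison, the barrier in electronic energy above the reactant at its lowest located minimum at B3LYP-D3(BJ)/def2-SVP in the gas phase on path 1, 22.3 kcal/mol, is lower than that on path 2, 44.3 kcal/mol.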